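The bonds that have to be made and broken stand in the labelled reaction `C[C@H](Cc1ccccc1)[c:8]1[n:3][s:6][c:2](=O)[o:7]1>>C[C@H](Cc1ccccc1)[C:8]#[N+:3][S-:6].O=[C:2]=[O:7]`. As drawn, from left to right, this step is a loss of carbon dioxide from a 1,3,4-oxathiazol-2-one to a nitrile sulfide. C8-O7 breaks, and S6-C2 breaks. The reactant is one neutral molecule, a five-membered ring of two carbons, a nitrogen, a sulfur and an oxygen. Cutting the two bonds opens this ring at two places and divides it into a piece of three ring atoms and a piece of two. No bond forms between atoms that were apart in the reactant; what is new on the product side is multiple bonding in links already drawn. C8-N3 is drawn as a triple bond in the product that carries the side chain, and that product ends in S6. N3 has a formal positive charge there and S6 a formal negative one, where the ring as drawn has neither. C2-O7 rises to a double bond. C2 also brings along the oxygen that it carries outside the ring as a carbonyl group in the reactant, and with these two oxygens double-bonded to C2 the other product is carbon dioxide. The side chain stands on C8: its attached carbon is a stereocentre with a methyl group and a benzyl group on it, and the phenyl ring of that benzyl group lies beyond the reacting atoms. Energies, geometries and harmonic frequencies alike come from B3LYP-D3(BJ)/def2-SVP, gas phase; for both reaction energies the reactant side's energy is taken off the product side's: a difference between the separate, relaxed molecules of the two sides; in this class one molecule becomes two; each species counts as an ideal gas at 1 atm, 298.15 K. This step's reaction energy is 16.1 kcal/mol in electronic energy and 2.1 kcal/mol in free energy: a correction of -14.0 kcal/mol. By itself the entropy term is -12.6 kcal/mol: each of the two products has translation and rotation of its own, where the one reactant had a single share; beside the entropy term stands -1.4 kcal/mol of zero-point energy and thermal enthalpy. Across all classes, over 8,144 computed steps in which one molecule becomes two (none larger than 24 non-hydrogen atoms), the middle one of the corrections is -15.1 kcal/mol; four in five stay between -17.1 kcal/mol and -13.3 kcal/mol; so a step of no known class is estimated by its electronic reaction energy less 15.1 kcal/mol, with 2.0 kcal/mol as the margin. That margin comes from the steps counted, most of which lose a small molecule, and does not hold for every class: many steps that split a molecule take off about 18 kcal/mol. The 261 steps counted for this class have their median correction at -14.0 kcal/mol, and four in five of the corrections lie between -14.4 kcal/mol and -13.8 kcal/mol; this step's own correction lies inside that range. Knowing the class sharpens the estimate: take 14.0 kcal/mol off the electronic reaction energy of a further step to reach the one in free energy, margin 0.4 kcal/mol (how far that range reaches from its median); such a margin covers the correction alone and says nothing of how accurate either reaction energy is. For this step the coarser estimate is 1.0 kcal/mol, the computed value 2.1 kcal/mol: 1.1 kcal/mol away, inside the coarser rule's margin of 2.0 kcal/mol. The class's rule on this step: 16.1 kcal/mol less 14.0 kcal/mol gives 2.1 kcal/mol, which is the computed value to the tenth; here the class's rule comes nearer.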